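What can be read off the drawings before any number is asked for? Partner A is `COc1ccc([CH:2]=[N+:3]=[N-:8])cc1`, which bears C2, N3 and N8, and partner B is `[CH:5]#[C:7]Br`, which bears C5 and C7. On C2 sit a hydrogen and a para-methoxyphenyl ring. N8 is the outer nitrogen of the diazo group and carries the formal negative charge, N3 the positive one. On the alkyne, C7 bears the bromine and C5 a hydrogen. The whole change is `COc1ccc([CH:2]=[N+:3]=[N-:8])cc1.Br[C:7]#[CH:5]>>COc1ccc([C@@H:2]2[N:3]=[N:8][C:7](Br)=[CH:5]2)cc1`. Two bonds form: C2-C5 closes, and N8-C7 closes, so the product holds a new ring of five atoms. The triple bond C5-C7 drops to a double bond, and the double bond C2-N3 to a single bond.

What would one say of the saddle point from the drawings alone? The forecaster reasoned that C2 is the electron-giving end of its molecule and that the methoxyphenyl group pushes further density onto it. It reasoned that C5 is the more receptive and more open end of the alkyne. The forecaster concluded that electrons should flow mainly from the diazo compound to the alkyne, so that the C2-C5 contact would be the more developed one. The nitrogen end was thought to be the weaker giver of electrons, and the bromine on C7 was expected to hold that contact back further. For the height of the climb, the forecaster thought the diazo compound reactive but steadied by its aryl group, which should cost some bending.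

How far apart are the reacting atoms at the top? The optimised saddle point shows 2.28 Å for C2-C5 and 2.34 Å for N8-C7 at the transition state. On the carbon-carbon contact, the forecast of 2.22 Å for C2-C5 came out 0.06 Å too short, which counts as a hit. The forecast of 2.62 Å for N8-C7 came out 0.28 Å too long.

Lengths of different kinds of bond are awkward to set side by side; what do the bond orders say? A word on definitions: the bond orders are of Wiberg's kind, in the IAO basis and the charges are IAO charges, at B3LYP-D3(BJ)/def2-SVP. By that count, the bond order of C2-C5 at the transition state, 0.27, and that of N8-C7, 0.23, are about the same. As to which contact has come further, the blind forecast that C2-C5 would be further along than N8-C7 at the transition state stays open: the calculation does not settle it. Where between the two ends does this point lie? The two forming bonds have made 24% of their change in bond order on average at the transition state, and this is an early transition state.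

Which way do electrons move? Partner A has given up 0.14 e of charge at the transition state.

How high is the top? The convention comes before the value: unless something else is named, an energy here is an electronic energy at ωB97M-V/def2-TZVP on geometries from B3LYP-D3(BJ)/def2-SVP in the gas phase, and a barrier is counted from the separated molecules. The calculation gives a barrier in electronic energy above the separated molecules at ωB97M-V/def2-TZVP//B3LYP-D3(BJ)/def2-SVP in the gas phase that comes to 14.6 kcal/mol. The step ends with a reaction energy in electronic energy between the separate, relaxed molecules of the two sides at ωB97M-V/def2-TZVP//B3LYP-D3(BJ)/def2-SVP in the gas phase that comes to -58.4 kcal/mol. For the height, the blind forecast of 13.0 kcal/mol for the barrier in electronic energy above the separated molecules at ωB97M-V/def2-TZVP//B3LYP-D3(BJ)/def2-SVP in the gas phase came out 1.6 kcal/mol too low, which counts as a hit.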